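What can be read off the drawing alone? In the reactant `[H]/N=[C:4](\N)[CH2:9]/[N:8]=[N:6]/C` the carbon C4 carries an imine nitrogen and an amino group, and it is bonded to the methylene carbon C9. C9 is in turn bonded to N8, one end of an azo unit whose other nitrogen, N6, bears a methyl group. In the product `[H]/N=[C:4](N)/[N+:8](=[N:6]\C)[CH2-:9]` the amidine carbon sits on N8, which is now drawn with a positive charge, and C9 remains on N8 as a methylene end drawn with a negative charge. C4-N8 forms and C9-C4 breaks. C4, C9 and N8 make a three-membered ring at the transition state, and N6 stays outside it.

What would one say without a number? The forecaster reasoned that a product with separated charges should lie well above the neutral reactant, so that the transition state would come late. The forecaster argued that the two nitrogen substituents on C4 would stabilise positive charge on the departing carbon. It reasoned that the negative charge left on the methylene fragment could spread onto the azo unit. The forecaster concluded that C9-C4 would change before C4-N8, and that the path would run in two stages through a single transition state. The forecaster thought that the cost of the barrier would be the cleavage of a carbon-carbon bond and the separation of charge, and it thought that this cost would be only partly repaid.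

Before any figure is accepted, two conventions have to be known. For the heights, energies are given in electronic energy at B3LYP-D3(BJ)/def2-SVP in the gas phase, unless something else is named, and a barrier is counted from the minimum at the reactant end of the path. For the bonds, the bond orders are of Wiberg's kind, in the IAO basis.

Where do the three ring atoms stand at the start of the stretch, and what has already been paid there? 1% into the stretch of the path in which the bonds change, the electronic energy at B3LYP-D3(BJ)/def2-SVP in the gas phase stands at 27.2 kcal/mol above the minimum at the reactant end of the path; C4-N8 is 2.09 Å long (bond order 0.05), C9-C4 is 1.55 Å long (0.92).

How high is the top? The path passes over a barrier of 66.1 kcal/mol in electronic energy above the minimum at the reactant end of the path at B3LYP-D3(BJ)/def2-SVP in the gas phase. A sceptic wants a second opinion on the same geometry, and it yields a barrier of 71.4 kcal/mol in electronic energy above the minimum at the reactant end of the path at ωB97M-V/def2-TZVP//B3LYP-D3(BJ)/def2-SVP in the gas phase. On the height, the blind forecast of 42.0 kcal/mol for the barrier in electronic energy above the minimum at the reactant end of the path at B3LYP-D3(BJ)/def2-SVP in the gas phase was 24.1 kcal/mol too low.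

Where on the stretch does that top lie? The transition state lies at 65% of the stretch of the path in which the bonds change. Regarding its position, the blind forecast that the transition state would be late holds: judged by how far the bond changes have come, the transition state is late.

Which of the two bonds is further on at that place? C4-N8 is further along than C9-C4 at the transition state. The halfway marks can be set beside this: C4-N8 is half changed at 46% of the stretch of the path in which the bonds change, and C9-C4 is half changed at 64% of that stretch. As to the sequence, the blind forecast that C9-C4 would change before C4-N8 along the path has the numbers leaning against it: they put C4-N8 ahead, though not by enough on every measure for a firm call.

How many stages does the path have? The forecast that the path would run in two stages does not hold: the path runs in one stage.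

What is left to look at is the product end: the distance between C4 and C9, the bond from C4 to N8, and the energy that remains. 100% into the stretch of the path in which the bonds change, the electronic energy at B3LYP-D3(BJ)/def2-SVP in the gas phase stands at 47.8 kcal/mol above the minimum at the reactant end of the path; C4-N8 is 1.49 Å long (bond order 0.85), C9-C4 is 2.15 Å long (0.08).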